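As drawn, `Cl[C:1]#[N+:3][O-:7].C1COC([C:8]#[N:5])O1>>Cl[c:1]1[n:3][o:7][c:8](C2OCCO2)[n:5]1` places a chlorine atom directly on C1, the carbon end of a chain that runs through N3 to O7, with a formal positive charge on N3 and a formal negative charge on O7. Partner A is `[O-:7][N+:3]#[C:1]Cl`, which bears C1, N3 and O7, and partner B is `[N:5]#[C:8]C1OCCO1`, which bears N5 and C8. In partner B, C8 is bonded to the ring carbon of a dioxolane, a carbon that bears both ring oxygens, and N5 is the terminal nitrogen of the cyano group. The step drawn here, read from left to right, is a 1,3-dipolar cycloaddition of a nitrile oxide to a cyano group.

Two bonds have to form, C1-N5 and O7-C8, and the triple bonds C1-N3 and N5-C8 end up as bonds of the new ring. That leaves several questions open. How long are the forming bonds at the saddle point, and how far has each come? Does charge pass from one partner to the other? What does it cost to bend each partner into shape, how high is the barrier, and where does the step end?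

The optimised saddle point has C1-N5 at 2.11 Å and O7-C8 at 2.22 Å at the transition state, to be read against C1-N5 at 1.37 Å at the product end of the path and O7-C8 at 1.34 Å. Charges are IAO charges and bond orders are Wiberg bond orders in the IAO basis, at B3LYP-D3(BJ)/def2-SVP. The two new bonds carry a C1-N5 bond order of 0.27 at the transition state and an O7-C8 bond order of 0.21. The bonds already drawn in the partners show an N3-O7 bond order of 1.36, a C1-N3 bond order of 2.08 and an N5-C8 bond order of 2.64. Measured as progress, C1-N5 has made 22% of its change in bond order, and O7-C8 has made 17% of its change in bond order. C1-N5 and O7-C8 are about equally far along at the transition state, with a synchronicity of 0.89 at the transition state for the pair. On the position of this point along the path, this is an early transition state, and the path runs in one stage. Turning to charge, the calculation assigns a net charge of 0.00 e on partner A at the transition state and a net charge of 0.00 e on partner B at the transition state.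

The price of bending comes next, and with it the first energies. Here the level is B3LYP-D3(BJ)/def2-TZVP//B3LYP-D3(BJ)/def2-SVP in the gas phase, energies are told in electronic energy and a barrier is measured from the complex of the two partners, save where something else is named. Between the two partners, the electronic distortion energy of partner A at B3LYP-D3(BJ)/def2-SVP in the gas phase, 16.8 kcal/mol, is larger than that of partner B, 2.8 kcal/mol. The 16.8 kcal/mol of electronic energy to distort partner A, the 2.8 kcal/mol of electronic energy to distort partner B and the electronic interaction energy of -13.3 kcal/mol between them add up to the barrier of 6.3 kcal/mol in electronic energy above the separated molecules at B3LYP-D3(BJ)/def2-SVP in the gas phase. For the step itself the calculation returns a 13.5 kcal/mol barrier in electronic energy above the complex of the two partners at B3LYP-D3(BJ)/def2-TZVP//B3LYP-D3(BJ)/def2-SVP in the gas phase. Past the saddle point comes a reaction energy that comes to -55.1 kcal/mol in electronic energy between the minima at the two ends of the path at B3LYP-D3(BJ)/def2-TZVP//B3LYP-D3(BJ)/def2-SVP in the gas phase.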